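Which groups sit on the reacting atoms? In `COC(=O)C[C:7]#[N+:8][S-:6]`, C7 carries a methylene group, and that methylene carries a methyl ester. C7 is triply bonded to N8, which bears a formal positive charge, and S6, the end atom of the chain, bears a formal negative charge. In `Fc1cccc([CH:5]=[O:2])c1`, C5 carries one hydrogen and a phenyl ring with fluorine meta to C5, and O2 is doubly bonded to C5.

Drawn in full, the reaction is `COC(=O)C[C:7]#[N+:8][S-:6].Fc1cccc([CH:5]=[O:2])c1>>COC(=O)C[C:7]1=[N:8][S:6][O:2][C@@H:5]1c1cccc(F)c1`.

The step drawn here, read from left to right, is a 1,3-dipolar cycloaddition of a nitrile sulfide to a carbonyl group.

This way round is one of two ways in which these two partners could add; calculation alone does not settle which way such partners take in an experiment.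

Which bonds are new? C7-C5 forms, joining the nitrile carbon to the carbonyl carbon. S6-O2 forms, joining the sulfur to the carbonyl oxygen.

Which bonds of the reactants change? C7-N8 drops to a double bond, and C5-O2 drops to a single bond.

What does the product hold? The product `COC(=O)C[C:7]1=[N:8][S:6][O:2][C@@H:5]1c1cccc(F)c1` holds a five-membered ring. Its members run C7, N8, S6, O2, C5, with C5 bonded back to C7. N8 and S6 bear no formal charge there.

How do the neighbours of the reacting atoms change? C7 has two neighbours in the reactant and three in the product: the methylene carbon, N8 and C5. S6 has one neighbour in the reactant and two in the product, N8 and O2. C5 has four different neighbours in the product and is drawn as a stereocentre with one configuration.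

Each barrier stands above the separated molecules; no structure was relaxed in a solvent model: each such model acts on the gas-phase geometries as they are; barriers are told in electronic energy, at B3LYP-D3(BJ)/def2-SVP.

For this step the calculation gives a barrier of 9.0 kcal/mol in the gas phase and of 11.2 kcal/mol in a conductor-like polarizable continuum model of toluene: the change of medium shifts the barrier by +2.2 kcal/mol.

With 52 steps of this class counted, the barrier shifts by a median of +1.9 kcal/mol, in eight of ten steps by +1.2 kcal/mol to +2.7 kcal/mol; this step does not belong to those counted and lies within that span; most steps that come with a remark of their own, like the one given above, were kept out of such counts.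

With a further step of the class in view, add 1.9 kcal/mol to the value in the gas phase, and the result estimates that step's barrier in the conductor-like model of toluene; that estimate has a margin of 0.8 kcal/mol, the span's greatest distance from the median; the margin tells how well the one medium's barrier can stand in for the other's, nothing on the continuum model's accuracy.

With this step's own numbers the rule reads 9.0 kcal/mol plus 1.9 kcal/mol, or 10.9 kcal/mol, and the calculation in the conductor-like model of toluene has 11.2 kcal/mol; the two lie 0.3 kcal/mol apart, inside the margin; with nothing added the gap would be 2.2 kcal/mol.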